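Bonds to make and break in `FC[C:1](CF)=[O+:3][O-:5].Fc1cc(F)cc(C[OH:9])c1>>FC[C:1](CF)([O:3][OH:5])[O:9]Cc1cc(F)cc(F)c1`: C1-O9 forms, O5-H9 forms, O9-H9 breaks. The step drawn here, read from left to right, is an addition of the O-H bond of a single water or alcohol molecule across a carbonyl oxide, computed in the gas phase.

Labels first, so I can't mix them up later. On the left, `FC[C:1](CF)=[O+:3][O-:5]` is a chain of three heavy atoms, C1, O3 and O5. C1 carries two fluoromethyl groups and a double bond to O3, O3 has the formal plus charge, and O5 at the terminus has the formal minus. Its partner `Fc1cc(F)cc(C[OH:9])c1` brings O9, the alcohol oxygen, bonded to H9 and to a methylene carbon on a benzene ring with two fluorines. On the right, `FC[C:1](CF)([O:3][OH:5])[O:9]Cc1cc(F)cc(F)c1` has no formal charges. C1 now has four single bonds, two to the fluoromethyl carbons, one to O3 and one to O9, so C1-O3 drops to a single bond. The former H9 now sits on O5. The two new bonds land at opposite ends of the chain: C1 takes O9, O5 takes H9.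

Conventions for these notes. Throughout, unless the sentence names something else, read every energy as electronic energy at B3LYP-D3(BJ)/def2-SVP in the gas phase and every barrier as measured from the complex of the two partners. Also, the bond orders are of Wiberg's kind, in the IAO basis and the charges are IAO charges.

Now the path, starting with C1-O9, O5-H9 and O9-H9 on the climb. 26% of the way along the stretch of the path in which the bonds change, the electronic energy at B3LYP-D3(BJ)/def2-SVP in the gas phase lies 9.9 kcal/mol above the complex of the two partners; C1-O9 measures 2.07 Å (bond order 0.27), O5-H9 measures 1.50 Å (0.25), O9-H9 measures 1.05 Å (0.63).

Where does the transition state lie? The transition state lies at 32% of the stretch of the path in which the bonds change.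

How high is that saddle point? The calculation finds a barrier that comes to 10.2 kcal/mol in electronic energy above the complex of the two partners at B3LYP-D3(BJ)/def2-SVP in the gas phase. Beside it stands a barrier that comes to 10.5 kcal/mol in electronic energy above the complex of the two partners at ωB97M-V/def2-TZVP//B3LYP-D3(BJ)/def2-SVP in the gas phase.

How far have the forming and breaking bonds come at that point? Early or late is judged here by the bond orders: on average the three forming and breaking bonds have come 27% of their way at the transition state (early under 40%, late over 60%), which makes it early; the place on the way, in per cent of the stretch, is a second measure.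

Do O5-H9 and O9-H9 change together or one after the other? Along the path O5-H9 and O9-H9 change together.

At what point of the stretch does C1-O9 reach half of its change? C1-O9 reaches half of its change at 42% of the stretch of the path in which the bonds change.

Then the same bonds again on the descent: C1-O9, O5-H9, O9-H9. 76% of the way along the stretch of the path in which the bonds change, the electronic energy at B3LYP-D3(BJ)/def2-SVP in the gas phase lies 13.5 kcal/mol below the complex of the two partners; C1-O9 measures 1.62 Å (bond order 0.79), O5-H9 measures 0.99 Å (0.75), O9-H9 measures 1.66 Å (0.12).

From the point at 76% of that stretch the energy has 14.9 kcal/mol yet to fall to the minimum at the product end of the path. The step as a whole has a reaction energy of -28.4 kcal/mol in electronic energy between the minima at the two ends of the path at B3LYP-D3(BJ)/def2-SVP in the gas phase.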